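Propyl member: `CCC/[C:8](C)=[S+:7]/[O-:5].FC(F)(F)[C:6]#[C:4]C(F)(F)F>>CCC[C@@:8]1(C)[S:7][O:5][C:4](C(F)(F)F)=[C:6]1C(F)(F)F`

4-nitrophenyl member: `C/[C:8](c1ccc([N+](=O)[O-])cc1)=[S+:7]\[O-:5].FC(F)(F)[C:6]#[C:4]C(F)(F)F>>C[C@:8]1(c2ccc([N+](=O)[O-])cc2)[S:7][O:5][C:4](C(F)(F)F)=[C:6]1C(F)(F)F`

The pair shown is made of two reactions of a single class: from left to right as drawn, a 1,3-dipolar cycloaddition of a sulfine (a thiocarbonyl oxide) to an alkyne each time.

One swap separates the two: the group on C8 is propyl in the propyl member and 4-nitrophenyl in the 4-nitrophenyl member. The left-hand side of each holds two molecules. One is the sulfine, with C8 double-bonded to S7; S7 carries a formal plus charge and is bonded to O5, which carries a formal minus charge. The other is the alkyne, with a triple bond between C6 and C4 and a trifluoromethyl group on each of those carbons. The right-hand side of each holds one neutral molecule, a five-membered ring running C8, S7, O5, C4, C6 and back to C8.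

Both members have the same new bonds on the right: C8-C6 and O5-C4 form, and these two close the ring. Gone from the drawing are two multiple bonds: C8-S7 drops to a single bond, and C6-C4 drops to a double bond. The formal charges on S7 and O5 are gone as well.

The changed group sits directly on C8, an atom whose bonds change, on both sides of each reaction. In the propyl member, the end carbon of the chain is bonded to C8. In the 4-nitrophenyl member, a ring carbon is bonded to C8. The nitro group of that ring stands further off, para to the carbon attached to C8.

Two reaction energies within 1.0 kcal/mol of each other are too close to call; otherwise the more negative one is named as the lower; the four reaction energies are electronic energies, computed for the gas phase; reactants and products keep the structures optimised at B3LYP-D3(BJ)/def2-SVP, at whichever level their energy is computed; either member's reaction energy is a difference between the separate, relaxed molecules of the two sides: right-hand side less left-hand side.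

The propyl member's reaction energy at B3LYP-D3(BJ)/def2-SVP amounts to -65.6 kcal/mol, the 4-nitrophenyl member's to -63.1 kcal/mol; the two differ by 2.5 kcal/mol, with the propyl member the lower.

The reaction energies at ωB97M-V/def2-TZVP are -54.3 kcal/mol (the propyl member) and -54.1 kcal/mol (the 4-nitrophenyl member); neither is named as the lower, since 0.2 kcal/mol is too close to call.

The 4-nitrophenyl member's reaction energy less the propyl member's equals the energy of an exchange on paper, in which the 4-nitrophenyl member's reaction runs forwards and the propyl member's backwards.

From B3LYP-D3(BJ)/def2-SVP to ωB97M-V/def2-TZVP, +11.3 kcal/mol is the shift of the propyl member's reaction energy and +9.0 kcal/mol that of the 4-nitrophenyl member's; that takes the difference from +2.5 kcal/mol to +0.2 kcal/mol: a change of 2.3 kcal/mol.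

In this class, where 566 pairs of 461 reactions are counted, a pair's difference changes by a median of 0.6 kcal/mol, against 11.6 kcal/mol for a reaction energy alone, both as sizes; in eight pairs out of ten the change is 1.8 kcal/mol or less; for the 435 pairs that can be ranked at B3LYP-D3(BJ)/def2-SVP, the ranking at ωB97M-V/def2-TZVP is the same in 374, reversed in none and too close to call in 61; this pair is part of that count.

If the pair is a new one of this class, take the difference as it stands at B3LYP-D3(BJ)/def2-SVP and use that value at ωB97M-V/def2-TZVP: eight pairs out of ten stay within 1.8 kcal/mol; the lower member stays the lower in 374 of 435 pairs that can be ranked; one reaction energy alone shifts by 11.6 kcal/mol in the median, at least double the 0.6 kcal/mol of a difference; whether either level is right in itself, these counts do not say.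

This pair: a change of 2.3 kcal/mol in the difference, outside the 1.8 kcal/mol that covers eight pairs in ten; the propyl member lies lower at B3LYP-D3(BJ)/def2-SVP, while at ωB97M-V/def2-TZVP no lower member can be named.

How often such an estimate holds was counted on some computed cases of the class; for further cases it may hold less often.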